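`O=[C:8]=[CH:9]F.CCOC[CH:1]=[O:2]`

Fluorine and one hydrogen sit on C9 of the ketene `O=[C:8]=[CH:9]F`, and C9 is doubly bonded to C8, which carries the ketene oxygen through its second double bond. An ethoxymethyl group and one hydrogen sit on C1 of the aldehyde `CCOC[CH:1]=[O:2]`, and C1 is doubly bonded to the carbonyl oxygen O2. The step as drawn is `O=[C:8]=[CH:9]F.CCOC[CH:1]=[O:2]>>CCOC[C@H:1]1[C@H:9](F)[C:8](=O)[O:2]1`. As drawn, from left to right, this step is a [2+2] cycloaddition of a ketene with a carbonyl compound to a beta-lactone. The product `CCOC[C@@H:1]1[O:2][C:8](=O)[C@H:9]1F` holds a four-membered ring of three carbons and one oxygen, and this ring is a cyclic ester. Two bonds are new on the product side: C9-C1 joins the fluorine-bearing carbon of the ketene to the former aldehyde carbon, and C8-O2 joins the central ketene carbon to the former aldehyde oxygen. No pair of bonded atoms is separated in the drawing: C9-C8 drops to a single bond, and C1-O2 drops to a single bond. On the product side, C8 is the carbonyl carbon of the ester, with its doubly bonded oxygen outside the ring. C1 and C9 are the two stereocentres of the product, and the drawing gives a defined configuration at each. Reaction energies are differences between the separate, relaxed molecules of the two sides; only the level of the energy changes: the geometries are those of B3LYP-D3(BJ)/def2-SVP; the comparison is of electronic energies in the gas phase. The reaction energy of this step is -45.2 kcal/mol at M06-2X/def2-TZVP, -46.2 kcal/mol at ωB97M-V/def2-TZVP: the reaction energy shifts by -1.0 kcal/mol. For this class (383 counted steps), the shift has its median at -1.7 kcal/mol; -2.2 kcal/mol to -1.2 kcal/mol holds eight of ten; this step is among those counted and lies over that span. As to a further step of the class, the estimate of the reaction energy at ωB97M-V/def2-TZVP is the value at M06-2X/def2-TZVP less 1.7 kcal/mol, allowing 0.5 kcal/mol, that span's farthest reach from its median; the margin is on the shift between the two levels alone, not on how accurate either level is. Worked on this step, -45.2 kcal/mol less 1.7 kcal/mol makes -46.9 kcal/mol; the calculation at ωB97M-V/def2-TZVP has -46.2 kcal/mol, a gap of 0.7 kcal/mol, outside the margin.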